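`[F:5][C:8][F:2].CC(=O)C(C)(C)[C:1]#[CH:7]>>CC(=O)C(C)(C)[C:1]1=[CH:7][C:8]1([F:5])[F:2]`

`[F:5][C:8][F:2].CC(C)(c1ccccc1)[C:1]#[CH:7]>>CC(C)(c1ccccc1)[C:1]1=[CH:7][C:8]1([F:5])[F:2]`

The two reactions drawn here belong to one class: read from left to right, each is an addition of a singlet carbene to an alkyne (a cyclopropene forms).

Both reactions share the same carbene and the same reacting unit in the alkyne. The carbene is difluorocarbene, whose carbon C8 carries F5 and F2. Each partner is a terminal alkyne: C7 carries hydrogen, and C1 is bonded to a carbon that bears two methyl groups and has no hydrogen. In both reactions, two bonds form, C8-C7 and C8-C1, and they join the carbene carbon to each alkyne carbon. No bond breaks as drawn. C7-C1 is drawn triple in the alkyne and double in the product.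

One group is changed, and it stands on the carbon bearing the two methyl groups: an acetyl group in the acetyl member, a phenyl ring in the phenyl member. In the acetyl member, the carbonyl carbon is the atom attached there; in the phenyl member, a ring carbon is. That carbon bearing the group is next to C1, and it lies between the changed group and the reacting atoms.

Each product holds a three-membered ring. This cyclopropene consists of C1, C7 and C8, with F5 and F2 both on C8, hydrogen on C7, and the substituted carbon on C1.

Both kinds of energy rest on the geometries computed at B3LYP-D3(BJ)/def2-SVP, and the harmonic frequencies are computed there too; the level and the medium stay the same throughout: B3LYP-D3(BJ)/def2-SVP, in the gas phase; no lower barrier is named where the two lie within 1.0 kcal/mol; a barrier means, for both members, the height above the separated molecules; 298.15 K and 1 atm, ideal gas, are the conditions of the free energies; the free energy, unlike the electronic energy, counts that two separate molecules give up free motion to reach one saddle point.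

In electronic energy the calculation gives 3.7 kcal/mol for the acetyl member and 5.7 kcal/mol for the phenyl member: the two lie 2.0 kcal/mol apart, and the acetyl member has the lower barrier.

In free energy one finds a barrier of 16.3 kcal/mol for the acetyl member and of 17.4 kcal/mol for the phenyl member; the gap is 1.1 kcal/mol, and the lower barrier is the acetyl member's.

Going from electronic energy to free energy, the barrier of the acetyl member moves by +12.6 kcal/mol, that of the phenyl member by +11.7 kcal/mol; the gap between the two, counted as the phenyl member's barrier less the acetyl member's, changes from +2.0 kcal/mol to +1.1 kcal/mol, by 0.9 kcal/mol.

For the 79 pairs counted in this class, which 36 reactions make up, a gap moves by 0.2 kcal/mol in the median where a barrier moves by 11.8 kcal/mol (sizes alone), and by 0.5 kcal/mol or less in eight pairs of ten; the order that is called in electronic energy, in 33 pairs, stands in free energy in 30, is turned round in none and is too close to call in 3; this pair is among those counted.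

For a further pair of this class, the gap in electronic energy stands for the gap in free energy, give or take 0.5 kcal/mol in eight cases of ten; a barrier by itself moves by 11.8 kcal/mol in the median, at least twice as far as a gap (0.2 kcal/mol); the 0.5 kcal/mol comes from the spread of the gaps' moves and says nothing of the error of the harmonic treatment.

Here the gap moves by 0.9 kcal/mol, which is beyond the allowance of 0.5 kcal/mol; the acetyl member has the lower barrier in electronic energy and in free energy alike: the order holds.

How often such an estimate holds was counted on some computed cases of the class; for further cases it may hold less often.

Outside that comparison, on the same geometries, the more reliable ωB97M-V/def2-TZVP gives electronic barriers of 11.3 kcal/mol for the acetyl member and 12.2 kcal/mol for the phenyl member. By those values the two barriers are too close to rank. In free energy, by the same corrections as above, they become 23.9 kcal/mol for the acetyl member and 23.9 kcal/mol for the phenyl member, so there the two barriers are too close to rank.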